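Seeing these two molecules, the forecaster thought of two changes paired in one motion. Here is the reaction, for you to read along: `C/[N:6]=[CH:8]/O.C=[N:2][CH:9](C)C>>C=[N:2][CH:8](O)[N:6](C)[CH:9](C)C`. To fix the names, partner A is `C/[N:6]=[CH:8]/O`, which bears N6 and C8, and partner B is `C=[N:2][CH:9](C)C`, which bears N2 and C9. What can you read off the drawing? C8 carries a hydroxyl group and a double bond to N6, and N6 carries a methyl group. N2 holds a methylene end by a double bond and is joined to C9, which bears two methyl groups. What must change? N2-C8 forms, C9-N6 forms, C9-N2 breaks, and C8-N6 drops to a single bond. At the transition state N2, C8, N6 and C9 make a ring of four atoms.

What would all this cost? The forecaster reasoned that N2 would be displaced at a saturated carbon, C9, and mistakenly pictured N6 coming in from one side and N2 departing from the other, though the ring holds both nitrogens on the same side of C9. It thought that such a tight ring of four atoms would be costly. The forecaster argued that C9 would have to flatten between two partial bonds to nitrogen. It reasoned that N2 would be pulled into its new bond to C8 and that its lone pair would still be engaged with C9. The forecaster judged that the hydroxyl group on C8 and the methyl group on N6 would help a little. It thought the same of the isopropyl group at C9. The forecaster concluded that the ring of four atoms would keep the climb costly.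

And the lengths? The forecaster expected C9-N2 to be stretched and C9-N6 to be slightly longer still. It reasoned that the transfer of C9 would be close to symmetric in character. And the look of the whole? The forecaster pictured a geometry roughly midway between reactant and product, and it concluded that the position would be central.

Now to the calculation, and first a convention: unless something else is named, an energy here is an electronic energy at ωB97M-V/def2-TZVP on geometries from B3LYP-D3(BJ)/def2-SVP in the gas phase, and a barrier is counted from the separated molecules. How high is the climb? A first look gives a barrier of 71.5 kcal/mol in electronic energy above the separated molecules at B3LYP-D3(BJ)/def2-SVP in the gas phase. The final figure is a barrier of 79.2 kcal/mol in electronic energy above the separated molecules at ωB97M-V/def2-TZVP//B3LYP-D3(BJ)/def2-SVP in the gas phase. The blind forecast of 45.0 kcal/mol for the barrier in electronic energy above the separated molecules at ωB97M-V/def2-TZVP//B3LYP-D3(BJ)/def2-SVP in the gas phase lies 34.2 kcal/mol under the calculated value.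

Where does that cost sit? Pull the two partners apart at the saddle point and ask what each has paid. The electronic distortion energy of partner A at B3LYP-D3(BJ)/def2-SVP in the gas phase, 60.8 kcal/mol, is smaller than that of partner B, 70.4 kcal/mol. Against that stands an electronic interaction energy of -59.8 kcal/mol between the two distorted partners at the transition state at B3LYP-D3(BJ)/def2-SVP in the gas phase.

Take the bond that breaks. You begin with C9-N2 measuring 1.45 Å at the reactant end of the path, and then comes C9-N2 measuring 2.08 Å at the transition state. The forecast of 2.05 Å for C9-N2 is 0.03 Å shorter than the calculated value and counts as a hit.

Now the forming bond at C9: the optimised structure has C9-N6 measuring 2.40 Å. The forecast of 2.15 Å for C9-N6 is 0.25 Å shorter than the calculated value.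

And the third bond? The calculation reports N2-C8 measuring 1.49 Å, with N2-C8 measuring 1.45 Å at the product end of the path.

What carries the atoms over the saddle? You find a single imaginary frequency of 415i cm-1. Of the stretching of the three forming and breaking bonds in the imaginary mode, C9-N2 makes up 66%, and of the stretching of the three forming and breaking bonds in the imaginary mode, C9-N6 makes up 31%. How many stages are there? The path runs in one stage.

You need a yardstick now: the bond orders are of Wiberg's kind, in the IAO basis and the charges are IAO charges, at B3LYP-D3(BJ)/def2-SVP. Start with the charge that moves between the molecules. Partner A has taken up 0.28 e of charge at the transition state, and partner B has given up 0.28 e of charge at the transition state. At N6 you go from -0.36 e on N6 at the reactant end of the path to -0.49 e on N6 at the transition state. At N2 you go from -0.25 e on N2 at the reactant end of the path to -0.17 e on N2 at the transition state.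

What do the bonds themselves say? The computed structure has a bond order of 0.89 for N2-C8, a bond order of 0.39 for C9-N2 and a bond order of 0.32 for C9-N6. Beside these stands a bond order of 1.12 for C8-N6. Now the sequence: along the path N2-C8 changes before C9-N2, and along the path N2-C8 changes before C9-N6.

How far has each bond come? N2-C8 has covered 89% of the way to its product bond order at the transition state, C9-N2 has covered 61% of the way to its product bond order, and C9-N6 has covered 33% of the way to its product bond order. On average the three forming and breaking bonds stand at 61% of their change in bond order. With that goes a synchronicity of 0.77 at the transition state.

Where does that leave the position along the path? The blind forecast that the transition state would be central does not hold: this is a late transition state.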